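A: The forecaster thought at once of a shift in which six carbons reorganise in a ring. Here is the reactant, `c1ccc(O[C@@H:5]([CH2:6][CH:4]=[CH2:1])[CH:9]=[CH2:2])cc1`, and the product, `c1ccc(O/[CH:5]=[CH:9]\[CH2:2][CH2:1][CH:4]=[CH2:6])cc1`.

B: Read the bonds off for me.

A: C6-C5 breaks and C1-C2 forms. C4-C6 rises to a double bond, C5-C9 rises to a double bond, C1-C4 drops to a single bond, C9-C2 drops to a single bond. The phenoxy group stays on C5 throughout.

B: What did the forecaster make of that phenoxy group?

A: The forecaster reasoned that an oxygen lone pair next to C5 would stabilise the allyl-like character developing on that fragment. It also expected the enol ether product to gain some stabilisation from conjugation. The forecaster concluded that both effects should bring the barrier below that of an unsubstituted diene.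

B: And the geometry of the saddle point?

A: The forecaster expected the breaking side to run ahead of the forming side. The breaking bond should therefore be the longer of the two, with both well stretched. The forecaster pictured a pair of allyl-like fragments rather than a tight ring.

B: Where on the path did it put the saddle point?

A: The forecaster argued that a more stable product side should keep the transition state from being late. With one bond expected far along and the other still long, the forecaster judged it central overall.

B: Then the calculation. What kind of saddle point is it?

A: The reacting atoms form a ring of six atoms in a chair shape, and the optimised structure has a single imaginary frequency of 503i cm-1. The path has a single stage.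

B: How long is the forming bond there?

A: The computed geometry has C1-C2 at 2.15 Å at the transition state. On that distance, the forecast of 2.10 Å for C1-C2 is 0.05 Å shorter than the calculated value and counts as a hit.

B: And the breaking one?

A: It starts with C6-C5 at 1.54 Å at the reactant end of the path, and the saddle point shows C6-C5 at 2.11 Å at the transition state. The forecast of 2.25 Å for C6-C5 is 0.14 Å longer than the calculated value and counts as a hit.

B: Set side by side?

A: C6-C5 at the transition state, 2.11 Å, is shorter than C1-C2, 2.15 Å.

B: Lengths are one measure. How do the bond orders look?

A: A word on definitions: the charges are IAO charges and the bond orders are of Wiberg's kind, in the IAO basis, at B3LYP-D3(BJ)/def2-SVP. The calculation finds a bond order of 0.42 for C1-C2 at the transition state and a bond order of 0.45 for C6-C5.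

B: As progress?

A: C1-C2 has made 43% of its change in bond order, and C6-C5 has made 54% of its change in bond order. For the pair, the two forming and breaking bonds have made 48% of their change in bond order on average.

B: Which settles the position on the path how?

A: For the place of the saddle point, the blind forecast that the transition state would be central holds: the transition state is central.

B: Now the energies. Under what convention?

A: Throughout, energies are given in free energy (harmonic, 1 M) at ωB97M-V/def2-TZVP//B3LYP-D3(BJ)/def2-SVP in the gas phase, unless something else is named, and a barrier is counted from the minimum at the reactant end of the path. Across the step the computed result is a -2.7 kcal/mol reaction energy in free energy (harmonic, 1 M) between the minima at the two ends of the path at ωB97M-V/def2-TZVP//B3LYP-D3(BJ)/def2-SVP in the gas phase.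

B: How high is the climb?

A: The saddle point stands at a barrier of 38.3 kcal/mol in free energy (harmonic, 1 M) above the minimum at the reactant end of the path at ωB97M-V/def2-TZVP//B3LYP-D3(BJ)/def2-SVP in the gas phase. Against that height, the blind forecast of 31.0 kcal/mol for the barrier in free energy (harmonic, 1 M) above the minimum at the reactant end of the path at ωB97M-V/def2-TZVP//B3LYP-D3(BJ)/def2-SVP in the gas phase lies 7.3 kcal/mol under the calculated value.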